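Notes to self, starting at the reactant end of the path, where the two partners are still as drawn on the left. The whole reaction: `CC(=O)/[CH:3]=[N+:4](\C)[CH2-:6].CN(C)[CH:1]=[CH2:8]>>CC(=O)[C@@H:3]1[N:4](C)[CH2:6][CH2:8][C@H:1]1N(C)C`.

The step drawn here, read from left to right, is a 1,3-dipolar cycloaddition of an azomethine ylide to an alkene.

The first partner is `CC(=O)/[CH:3]=[N+:4](\C)[CH2-:6]`. C3 carries the acetyl group and one hydrogen and is double-bonded to N4. N4 bears the formal positive charge and a methyl group, and it is also bonded to C6, a methylene end with the formal negative charge. The second partner is `CN(C)[CH:1]=[CH2:8]`. C1 carries the dimethylamino group and one hydrogen, and its double bond goes to C8, the other methylene end.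

Reading the labels across the arrow, two bonds must form: C3-C1 and C6-C8. C1-C8 drops to a single bond, and so does C3-N4. The product is `CC(=O)[C@@H:3]1[N:4](C)[CH2:6][CH2:8][C@H:1]1N(C)C`. It contains a five-membered ring with one nitrogen and carries no formal charge. Going round that ring: C3, N4, C6, C8, C1, and back to C3. The acetyl group stays on C3 and the dimethylamino group stays on C1, so these two groups end up on neighbouring ring carbons, and both of those carbons are stereocentres as drawn. The transition state on this path is exo, with the acetyl carbonyl group s-cis to the C3-N4 double bond.

Now the path. Energies are given in electronic energy at B3LYP-D3(BJ)/def2-SVP in the gas phase and a barrier is counted from the complex of the two partners, unless something else is named. Also, by bond order is meant the Wiberg bond order in the IAO basis. The atoms to watch are C3 with C1, then C6 with C8. 2% of the way along the stretch of the path in which the bonds change, the electronic energy at B3LYP-D3(BJ)/def2-SVP in the gas phase lies 2.7 kcal/mol above the complex of the two partners; C3-C1 measures 2.89 Å (bond order 0.05), C6-C8 measures 2.63 Å (0.09).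

Where does the transition state lie? The transition state is reached at 27% of the stretch of the path in which the bonds change. How high does it stand? The climb to it is a barrier that comes to 7.4 kcal/mol above the complex of the two partners, in electronic energy at B3LYP-D3(BJ)/def2-SVP in the gas phase. Next to that goes a barrier that comes to 11.7 kcal/mol above the complex of the two partners, in electronic energy at ωB97M-V/def2-TZVP//B3LYP-D3(BJ)/def2-SVP in the gas phase.

How far have the two new bonds come at that saddle point? Early or late is judged here by the bond orders: on average the two forming bonds have come 29% of their way at the transition state (early under 40%, late over 60%), which makes it early; the place on the way, in per cent of the stretch, is a second measure. The path has a single stage.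

Do the two new bonds change together or one after the other? Along the path C6-C8 changes before C3-C1. Where does each one reach the middle of its change? C6-C8 reaches half of its change at 31% of the stretch of the path in which the bonds change, and C3-C1 reaches half of its change at 65% of that stretch.

Back to the same atoms, C3 with C1 and C6 with C8, on the other side of the saddle point. 74% of the way along the stretch of the path in which the bonds change, the electronic energy at B3LYP-D3(BJ)/def2-SVP in the gas phase lies 9.9 kcal/mol below the complex of the two partners; C3-C1 measures 2.15 Å (bond order 0.56), C6-C8 measures 1.56 Å (0.95).

From the point at 74% of that stretch the energy has 24.0 kcal/mol yet to fall to the minimum at the product end of the path. The calculation has a reaction energy that comes to -33.9 kcal/mol between the minima at the two ends of the path, in electronic energy at B3LYP-D3(BJ)/def2-SVP in the gas phase. For steps of this kind the more reliable ωB97M-V/def2-TZVP puts the reaction energy about 9 kcal/mol lower than B3LYP-D3(BJ)/def2-SVP does, which would make it about -43 kcal/mol for this step.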